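Let us start with what is drawn on the board. One partner is `CC(=O)[N-:3][N+:5](C)=[CH2:1]`. Its methylene end C1 is doubly bonded to N5, which carries a formal positive charge and a methyl group. Next to N5 stands N3, with a formal negative charge and an acetyl group on it. The other partner is `NC(=O)[CH:2]=[CH2:7]`, an alkene whose unsubstituted end is C7 and whose other carbon, C2, bears the primary amide group.

Now we connect the ends. C1-C7 forms and N3-C2 forms, so a ring closes through C1, N5, N3, C2 and C7. C1-N5 drops to a single bond, and C7-C2 drops to a single bond as well. What we get is `CC(=O)[N:3]1[N:5](C)[CH2:1][CH2:7][C@@H:2]1C(N)=O`, a saturated five-membered ring with two neighbouring nitrogens; the formal charges are gone, and the amide group now stands on the ring carbon next to the acetylated nitrogen. The saddle point we have located is the exo one, with the primary amide's carbonyl group s-cis to the reacting C7-C2 double bond.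

Before any energy goes on the board we fix our convention: energies are given in electronic energy at B3LYP-D3(BJ)/def2-SVP in the gas phase, unless something else is named, and a barrier is counted from the separated molecules. That is also the level at which the saddle point and the minima on both sides were optimised; every other level is a single point on those structures.

The open questions are these. How high is the climb at the geometry's own level? What does each of the other levels make of the same step? And how far apart do the answers lie?

For the climb itself, the optimisation level yields a barrier in electronic energy above the separated molecules at B3LYP-D3(BJ)/def2-SVP in the gas phase that comes to 2.1 kcal/mol. Taking the levels one after another by name, we come next to a barrier in electronic energy above the separated molecules at B3LYP-D3(BJ)/def2-TZVP//B3LYP-D3(BJ)/def2-SVP in the gas phase that comes to 6.4 kcal/mol. Then we have a barrier in electronic energy above the separated molecules at PBE0-D3(BJ)/def2-TZVP//B3LYP-D3(BJ)/def2-SVP in the gas phase that comes to 5.4 kcal/mol. The remaining single point delivers a barrier in electronic energy above the separated molecules at ωB97X-D/6-311+G(d,p)//B3LYP-D3(BJ)/def2-SVP in the gas phase that comes to 7.7 kcal/mol.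

The reaction energies get their own corner of the board. We begin with a reaction energy in electronic energy between the separate, relaxed molecules of the two sides at B3LYP-D3(BJ)/def2-SVP in the gas phase that comes to -55.3 kcal/mol. Beside it we write a reaction energy in electronic energy between the separate, relaxed molecules of the two sides at B3LYP-D3(BJ)/def2-TZVP//B3LYP-D3(BJ)/def2-SVP in the gas phase that comes to -45.6 kcal/mol. Below that comes a reaction energy in electronic energy between the separate, relaxed molecules of the two sides at PBE0-D3(BJ)/def2-TZVP//B3LYP-D3(BJ)/def2-SVP in the gas phase that comes to -56.5 kcal/mol. The list closes with a reaction energy in electronic energy between the separate, relaxed molecules of the two sides at ωB97X-D/6-311+G(d,p)//B3LYP-D3(BJ)/def2-SVP in the gas phase that comes to -56.4 kcal/mol.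

Now the shifts of the barrier, in the same order of levels. Going from B3LYP-D3(BJ)/def2-SVP to B3LYP-D3(BJ)/def2-TZVP//B3LYP-D3(BJ)/def2-SVP, in electronic energy in the gas phase, raises the barrier, counted from the separated molecules, by 4.3 kcal/mol. Going from B3LYP-D3(BJ)/def2-SVP to PBE0-D3(BJ)/def2-TZVP//B3LYP-D3(BJ)/def2-SVP, in electronic energy in the gas phase, raises the barrier, counted from the separated molecules, by 3.3 kcal/mol. Going from B3LYP-D3(BJ)/def2-SVP to ωB97X-D/6-311+G(d,p)//B3LYP-D3(BJ)/def2-SVP, in electronic energy in the gas phase, raises the barrier, counted from the separated molecules, by 5.7 kcal/mol.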